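The diene `[CH2:9]=[CH:7][C:8](=[CH2:2])OC` carries a methoxy group on C8, an inner carbon of its four-carbon chain, whose methylene ends are C2 and C9. The alkene `N#C/[CH:1]=[CH:5]/Cl` bears a cyano group on C1 and a chlorine on C5. In the product `CO[C:8]1=[CH:7][CH2:9][C@@H:5](Cl)[C@H:1](C#N)[CH2:2]1` a six-membered ring has closed. C9-C5 forms and C2-C1 forms, C9-C7, C8-C2 and C5-C1 each drop to a single bond, and C7-C8 rises to a double bond. The transition state is endo, and its reacting atoms make a ring of six.

The forecaster reasoned that the methoxy group pushes electron density into the diene while the cyano group should draw density out of the alkene. It reasoned that such a pairing would make the addition easier than that of an unsubstituted diene with a simple nitrile-bearing alkene. The chlorine on C5 was expected to slow the approach somewhat. For the reaction energy, the forecaster argued that trading two pi bonds for two sigma bonds should release much energy, and that placing the cyano group and the chlorine on saturated carbons would carry a small cost.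

For every energy below, the level is ωB97M-V/def2-TZVP//B3LYP-D3(BJ)/def2-SVP in the gas phase and the energies are given in electronic energy, unless something else is named; a barrier is counted from the separated molecules. The saddle point of this addition stands at a 21.3 kcal/mol barrier in electronic energy above the separated molecules at ωB97M-V/def2-TZVP//B3LYP-D3(BJ)/def2-SVP in the gas phase. Concerning this height, the blind forecast of 19.0 kcal/mol for the barrier in electronic energy above the separated molecules at ωB97M-V/def2-TZVP//B3LYP-D3(BJ)/def2-SVP in the gas phase lies 2.3 kcal/mol under the calculated value. The ring closure comes with a -49.8 kcal/mol reaction energy in electronic energy between the separate, relaxed molecules of the two sides at ωB97M-V/def2-TZVP//B3LYP-D3(BJ)/def2-SVP in the gas phase. The blind forecast of -38.0 kcal/mol for the reaction energy in electronic energy between the separate, relaxed molecules of the two sides at ωB97M-V/def2-TZVP//B3LYP-D3(BJ)/def2-SVP in the gas phase lies 11.8 kcal/mol over the calculated value.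

The same saddle point can be quoted in other kinds of energy. With the vibrational ground level included, going from electronic energy to electronic energy with zero-point energy at B3LYP-D3(BJ)/def2-SVP in the gas phase raises the barrier, counted from the separated molecules, by 1.6 kcal/mol. For the thermal step, going from electronic energy to enthalpy at B3LYP-D3(BJ)/def2-SVP in the gas phase moves the barrier, counted from the separated molecules, by 0.8 kcal/mol, which counts as about the same. The harmonic treatment yields a 36.2 kcal/mol barrier in free energy (harmonic, 1 atm) above the separated molecules at ωB97M-V/def2-TZVP//B3LYP-D3(BJ)/def2-SVP in the gas phase. In the treatment of low modes after Grimme, the entropy of each vibration lies between that of a harmonic oscillator and that of a free rotor, closer to the rotor the softer the vibration, while zero-point energy and enthalpy stay harmonic. This treatment leads to a 36.7 kcal/mol barrier in free energy (low modes after Grimme, 1 atm) above the separated molecules at ωB97M-V/def2-TZVP//B3LYP-D3(BJ)/def2-SVP in the gas phase. At the other standard state the result is a 34.8 kcal/mol barrier in free energy (low modes after Grimme, 1 M) above the separated molecules at ωB97M-V/def2-TZVP//B3LYP-D3(BJ)/def2-SVP in the gas phase.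

Next the level of theory is varied: on the geometries optimised at B3LYP-D3(BJ)/def2-SVP, the saddle point's and those of the minima on both sides, the barrier in electronic energy above the separated molecules in the gas phase comes to 14.3 kcal/mol at B3LYP-D3(BJ)/def2-SVP, 18.2 kcal/mol at M06-2X/6-311+G(d,p), 20.7 kcal/mol at M06-2X/def2-TZVP, 12.6 kcal/mol at PBE0-D3(BJ)/def2-SVP and 21.3 kcal/mol at ωB97M-V/def2-TZVP. Among the shifts, in electronic energy in the gas phase, the change from B3LYP-D3(BJ)/def2-SVP to M06-2X/def2-TZVP//B3LYP-D3(BJ)/def2-SVP raises the barrier, counted from the separated molecules, by 6.3 kcal/mol. By contrast, in electronic energy in the gas phase, the change from B3LYP-D3(BJ)/def2-SVP to PBE0-D3(BJ)/def2-SVP//B3LYP-D3(BJ)/def2-SVP lowers the barrier, counted from the separated molecules, by 1.8 kcal/mol. The medium comes last: going from the gas phase to the SMD (solvation model based on density) continuum model of acetonitrile at B3LYP-D3(BJ)/def2-SVP, in electronic energy, moves the barrier, counted from the separated molecules, by 0.2 kcal/mol, which counts as about the same. For the second solvent, going from the gas phase to the SMD (solvation model based on density) continuum model of toluene at B3LYP-D3(BJ)/def2-SVP, in electronic energy, moves the barrier, counted from the separated molecules, by 0.1 kcal/mol, which counts as about the same.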